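Look at the drawing on the board with me, and leave every energy aside for now: `C[N-:6][N+:9]#[C:8]c1ccc(F)cc1.COC[C:5]#[CH:3]>>COC[c:5]1[n:6](C)[n:9][c:8](-c2ccc(F)cc2)[cH:3]1`. Start on the left. In one partner N6 carries a methyl group and the formal negative charge, N9 beside it carries the formal positive charge, and C8 carries a benzene ring with a fluorine para to the point of attachment. In the other partner you see a terminal alkyne: C5 carries a methoxymethyl group, with a methylene linking C5 to the ether oxygen, and C3 carries a hydrogen. Now look to the right. You find two new bonds, as C8-C3 forms and N6-C5 forms, and a five-membered ring holding both nitrogens and three carbons. C8-N9 and C3-C5 are drawn triple on the left and stand as ring bonds on the right. Read round the ring and you see where the groups end up: the methyl on N6 stands beside the methoxymethyl group on C5, and the fluorophenyl ring on C8 stands beside the hydrogen on C3.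

The step drawn here, read from left to right, is a 1,3-dipolar cycloaddition of a nitrile imine to an alkyne.

Three things are open for you to follow along the path: where the transition state lies, how high the barrier is, and how far the two forming bonds have come at that saddle point. Two conventions, and then we walk. Read every energy as electronic energy at B3LYP-D3(BJ)/def2-SVP in the gas phase unless the sentence names something else, and every barrier as measured from the complex of the two partners. The bond orders are of Wiberg's kind, in the IAO basis.

Where does the transition state lie? 20% of the stretch of the path in which the bonds change lies before the transition state. Now take the pair C8 and C3 and the pair N6 and C5. How far apart do they stand, and what is the energy? The point at 20% of the stretch of the path in which the bonds change has an electronic energy at B3LYP-D3(BJ)/def2-SVP in the gas phase of 6.6 kcal/mol above the complex of the two partners, with 2.33 Å for C8-C3 (bond order 0.22), 2.48 Å for N6-C5 (0.16).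

How high is the barrier, then? The calculation gives a 6.6 kcal/mol barrier at B3LYP-D3(BJ)/def2-SVP in the gas phase, in electronic energy, above the complex of the two partners, beside an 8.8 kcal/mol barrier at ωB97M-V/def2-TZVP//B3LYP-D3(BJ)/def2-SVP in the gas phase, in electronic energy, above the complex of the two partners.

How far have the two forming bonds come at the transition state? The two forming bonds have made 15% of their change in bond order at the transition state, on average: by that measure (under 40% early, over 60% late) it is early; where it lies on the way, in per cent of the stretch, is another measure. Along the path the bonds change in one stage.

Stay with the same two pairs of atoms and go on along the path. Where do C8-C3 and N6-C5 stand towards the close of the stretch? The point at 97% of the stretch of the path in which the bonds change has an electronic energy at B3LYP-D3(BJ)/def2-SVP in the gas phase of 81.1 kcal/mol below the complex of the two partners, with 1.47 Å for C8-C3 (bond order 1.22), 1.46 Å for N6-C5 (1.16). From the point at 97% of that stretch the energy has 27.3 kcal/mol yet to fall to the minimum at the product end of the path. The step as drawn has a -108.4 kcal/mol reaction energy at B3LYP-D3(BJ)/def2-SVP in the gas phase, in electronic energy, between the minima at the two ends of the path.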